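`O[CH2:6][N+:9]([O-:5])=[CH2:3]>>O[CH2:6][CH2:3][N:9]=[O:5]`

Read off the structures, two bonds trade places: C6-C3 forms and C6-N9 breaks. The starting molecule is drawn with a positively charged nitrogen that carries a negatively charged oxygen, a double bond to a terminal methylene group and a single bond to a hydroxymethyl group. The product is drawn as a two-carbon chain with the hydroxyl group at one end and a nitrogen-oxygen double bond at the other.

In the order reactant end of the path, transition state, product end, the bonds that change have these Wiberg orders (IAO basis, at B3LYP-D3(BJ)/def2-SVP): C6-C3 0.00, 0.32, 0.98; C6-N9 0.87, 0.30, 0.01; N9-O5 1.32, 1.50, 1.93; C3-N9 1.58, 1.42, 0.99.

C6 is the carbon of the hydroxymethyl group, and it keeps its hydroxyl oxygen on both sides of the arrow. The nitrogen it is tied to in the reactant and the methylene carbon C3 it is tied to in the product are themselves neighbours. In the calculation, at the transition state C6-N9, which breaks, has gone through 67% of its change in bond order, the most among the bonds that form or break, and C6-C3, which forms, through 33%, the least.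

C6-C3 and C6-N9 make up 52% and 48% of the stretching of the two forming and breaking bonds in the transition state's imaginary mode (672i cm-1): about even shares.

Again reactant end, transition state, product end of the path: the labelled atoms' IAO charges, at B3LYP-D3(BJ)/def2-SVP, in e: O5 -0.50, -0.44, -0.22; N9 0.27, 0.05, 0.07; C6 0.04, 0.03, -0.02; C3 -0.29, -0.21, -0.19.

N9 is the atom drawn with the formal positive charge in the reactant, placed between the oxygen, the methylene carbon and the hydroxymethyl carbon; in the product it is drawn neutral, with the chain on one side and the oxygen on the other. The computed charges show that on the way to the transition state N9 has become more negative by 0.22 e: the largest such shift among the labelled atoms.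

About half of the shift in charge on the labelled atoms is done by the transition state.

Three of the changing bonds end at N9, the central atom of the reactant as drawn. The Wiberg orders of an atom's own changing bonds, summed at the reactant end of the path, then at the transition state, then at the product end: N9 (C6-N9, N9-O5 and C3-N9): 3.77, 3.22, 2.93, with a value at the transition state that is neither its lowest nor its highest by as much as 0.10.

For moving the hydroxymethyl group across from nitrogen to carbon, the computed path has a 57.2 kcal/mol barrier in electronic energy above the minimum at the reactant end of the path at ωB97M-V/def2-TZVP//B3LYP-D3(BJ)/def2-SVP in the gas phase.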